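Which bonds change in the step `C[C@H]1O[C@@H:7](C)[CH2:8][O:1]1>>C[C@@H](O[CH2:7]C)[O+:1]=[CH-:8]`, and what is its barrier? The reactant `C[C@@H]1[O:1][CH2:8][C@H:7](C)O1` is a dioxolane, a five-membered ring with two oxygens: C7 bears a methyl group, a hydrogen and the unlabelled ring oxygen; its neighbour C8 bears H8, a second hydrogen and O1; and O1 links C8 to the ring's acetal carbon, which carries a methyl group and a hydrogen. In this step a carbon-hydrogen bond forms, a carbon-carbon bond breaks, a carbon-hydrogen bond breaks and a carbon-oxygen single bond becomes a double bond; the steps of its class, steps that start from one molecule, taken from two public data sets and computed anew, all share this pattern of bonds between the same elements. The class takes in which changing bonds share an atom and leaves out all else in a structure; in size the members go up to 10 non-hydrogen atoms. The named atoms are C7, C8, O1 and H8. The C7-C8 bond breaks, and the five-membered ring opens there. The C8-H8 bond breaks and the C7-H8 bond forms, placing H8 on the carbon that was bonded to C8. The C8-O1 bond rises to a double bond. At the saddle point, three of the four named atoms form a ring and the other lies outside it. The product `[CH-:8]=[O+:1][C@@H](C)O[CH2:7]C` is an open chain. New in it is an ethoxy group, in which C7 bears the methyl group, two hydrogens and the oxygen; as drawn, C7 is a stereocentre in the reactant and is none in the product. Also new is the terminal C8-O1 double bond, with one hydrogen and a formal negative charge on C8 and a formal positive charge on O1. The two barriers told here count from the minimum at the reactant end of the path; in this class one molecule passes through the saddle point; all at B3LYP-D3(BJ)/def2-SVP, geometries and harmonic frequencies too, as an ideal gas at 298.15 K and 1 atm. A Gibbs free energy of activation adds to the electronic barrier the changes in zero-point energy, thermal enthalpy and, times minus the temperature, entropy. For this step the calculation gives 80.5 kcal/mol in electronic energy and 76.3 kcal/mol in free energy: its correction is -4.2 kcal/mol. 199 steps of the class are counted: their median correction is -4.2 kcal/mol, and four of five run from -6.1 kcal/mol to -3.2 kcal/mol; this step's correction lies inside that range. The rule to carry over: electronic barrier less 4.2 kcal/mol gives the barrier in free energy, within 1.9 kcal/mol for at least four in five counted steps. For this step the median correction gives 76.3 kcal/mol, the computed barrier 76.3 kcal/mol: a gap of 0.0 kcal/mol, inside the margin.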